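`CC(=O)O[C@:9]1(C)[CH2:5][CH:1]=[N:8]1>>CC(=O)O/[C:9](C)=[N:8]/[CH:1]=[CH2:5]`

`C[C@@:9]1(c2ccc(C#N)cc2)[CH2:5][CH:1]=[N:8]1>>C/[C:9](c1ccc(C#N)cc1)=[N:8]\[CH:1]=[CH2:5]`

The pair shown is made of two reactions of a single class: from left to right as drawn, a four-electron ring opening of a 1-azetine each time.

The one change between the two structures is the group on C9: an acetoxy group in the acetoxy member, a 4-cyanophenyl group in the 4-cyanophenyl member. On the left-hand side of each reaction stands a four-membered ring of C9, C5, C1 and N8, with a double bond between C1 and N8 and a methylene at C5. On the right-hand side stands an open chain: a vinyl group, made of C5 and C1, sits on N8, and N8 is double-bonded to C9. The same bonds change in both members. C5-C9 breaks and is gone from the right-hand side. No bond forms between atoms that are apart on the left. C5-C1 rises to a double bond, N8-C9 rises to a double bond, and C1-N8 drops to a single bond. The changed group sits directly on C9, one of the atoms whose bonds change, on both sides: on a ring carbon at left, on the carbon of the carbon-nitrogen double bond at right. The acetoxy group is tied to C9 through its single-bonded oxygen. The 4-cyanophenyl group is tied to C9 through a ring carbon, with the cyano group further off, para to that attachment.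

Right-hand side less left-hand side, taken between the reactant and the product, each at its lowest located minimum: that is either member's reaction energy; reaction energies are ranked with their signs, the more negative being the lower, and not ranked at 1.0 kcal/mol or less apart; the four reaction energies are electronic energies, computed for the gas phase; the structures of reactants and products were optimised once, at B3LYP-D3(BJ)/def2-SVP, and both levels use them.

The acetoxy member has a reaction energy of -10.4 kcal/mol at B3LYP-D3(BJ)/def2-SVP, the 4-cyanophenyl member one of -12.1 kcal/mol; the two differ by 1.7 kcal/mol, with the 4-cyanophenyl member the lower.

At ωB97M-V/def2-TZVP the reaction energy of the acetoxy member is -4.7 kcal/mol and that of the 4-cyanophenyl member -4.8 kcal/mol: too close to call, the difference being 0.1 kcal/mol.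

The difference, the 4-cyanophenyl member's reaction energy less the acetoxy member's, is itself a reaction energy: that of a formal exchange, the 4-cyanophenyl member's reaction run forwards and the acetoxy member's run backwards.

From B3LYP-D3(BJ)/def2-SVP to ωB97M-V/def2-TZVP, +5.7 kcal/mol is the shift of the acetoxy member's reaction energy and +7.3 kcal/mol that of the 4-cyanophenyl member's; the difference between the two changes by 1.6 kcal/mol, from -1.7 kcal/mol to -0.1 kcal/mol.

For 399 pairs from 336 reactions of the class, one reaction energy shifts by 5.2 kcal/mol and a pair's difference by 0.8 kcal/mol (median sizes); in eight pairs out of ten the difference changes by 1.6 kcal/mol at most; 308 pairs can be ranked at B3LYP-D3(BJ)/def2-SVP, and at ωB97M-V/def2-TZVP the ranking is unchanged in 261, reversed in none and lost, as too close, in 47; that count includes this pair.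

For one more pair from the class, the difference at B3LYP-D3(BJ)/def2-SVP is kept as the estimate at ωB97M-V/def2-TZVP, with 1.6 kcal/mol either way covering eight cases out of ten; of the 308 ranked pairs the ranking survives in 261; the 0.8 kcal/mol of a difference compares with 5.2 kcal/mol for a reaction energy on its own: at least double; the counts compare one setting with the other and give no verdict on either level.

In this pair the difference changes by 1.6 kcal/mol, within the rule's 1.6 kcal/mol; and a ranking is possible at B3LYP-D3(BJ)/def2-SVP (the 4-cyanophenyl member lower) but not at ωB97M-V/def2-TZVP.

How often such an estimate holds was counted on some computed cases of the class; for further cases it may hold less often.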